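At the reactant end of the path no bond has started to change, and the molecule is an open chain. The step as drawn is `O=[C:2]=[CH:1]/[CH:5]=[CH:8]\[CH:4]=[CH:9]/C(F)(F)F>>O=[C:2]1[CH:1]=[CH:5][CH:8]=[CH:4][C@@H:9]1C(F)(F)F`. The step drawn here, read from left to right, is a six-electron ring closure of a dienylketene to a cyclohexa-2,4-dienone.

Take the reactant atom by atom. Its oxygen is double-bonded to C2, and C2 is double-bonded to C1; this is the ketene unit, and C2 carries no hydrogen. C1 bears one hydrogen and is joined by a single bond to C5. C5 and C8 share a double bond, each with one hydrogen. A single bond joins C8 to C4, and C4 and C9 share the other double bond of the diene part, again with one hydrogen on each. C9 ends the chain and also carries the trifluoromethyl group, the one substituent on the carbon chain apart from the ketene oxygen.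

The two reacting ends are therefore C2 and C9. On one end stands the oxygen, on the other the trifluoromethyl group with its three fluorines, and the neighbours C1 and C4 each carry a hydrogen and nothing else.

The product is a six-membered carbon ring made of C2, C1, C5, C8, C4 and C9. C2 is now a ketone carbon, bonded to C1 and C9, and its carbon-oxygen double bond stands in both structures as drawn. C9 is now a saturated ring carbon bearing its hydrogen and the trifluoromethyl group, and it is drawn as a stereocentre directly beside the ketone carbon.

One new bond closes the ring, and that bond is C2-C9. No bond breaks. Every other change lies along the five bonds of the old chain, whose pattern of single and double bonds shifts by one position. C2-C1 drops to a single bond. C1-C5 rises to a double bond. C5-C8 drops to a single bond. C8-C4 rises to a double bond. C4-C9 drops to a single bond. The product thus holds its two ring double bonds at C1-C5 and C8-C4, with the ketone carbon and C9 joined between them.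

Counted from the minimum at the reactant end of the path, the energies are electronic, at B3LYP-D3(BJ)/def2-SVP in the gas phase; how far a bond has come is measured by the share made of its change in Wiberg bond order from end to end of the path. 12.4 kcal/mol up to the saddle point, -28.3 kcal/mol from end to end of the path. At the saddle point C2-C9 measures 2.31 Å (bond order 0.26). There the forming bond has come 27% of its way; in its class, 94 steps computed alike, the median is 28% and eight of ten lie between 25% and 29%: this step lies inside that span. Of these steps the half with a reaction energy of -28.2 kcal/mol or under has its saddle points at a median of 27%, the other half at 28%: in this class the two halves do not part clearly; this step is of the more downhill half. Three classes computed alike, in the order of their median reaction energies, each with that median and with the median of how far the bonds have come at its saddle points: 57 steps of the kind a 1,3-dipolar cycloaddition of an azomethine imine to an alkyne: -58.7 kcal/mol, 24%; this step's own class, 94 steps: -28.2 kcal/mol, 28%; 632 steps of the kind an electrocyclic ring opening of a cyclobutenone to a vinylketene: -1.5 kcal/mol, 59%.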